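Look at the structure with me, and begin where the forecaster began. Seeing `[H]/N=C/C(N)CCC(C)=O`, the forecaster thought of an amine handing two hydrogens across to a ketone within one molecule. The labelled drawing is `[H]/N=C/[CH:9](CC[C:1](C)=[O:2])[NH2:5]`. C9 carries H9 and the amino nitrogen N5, and N5 carries H5. Two methylene groups away stands the ketone, C1 and O2, with a methyl group on C1. What has to happen? C9-H9 breaks and C1-H9 forms, N5-H5 breaks and O2-H5 forms. On the drawings C9-N5 rises to a double bond and C1-O2 drops to a single bond. The product is `[H]/[N:5]=[C:9](\C=N\[H])CC[CH:1](C)[OH:2]`. The reacting atoms C9, H9, C1, O2, H5 and N5 make up a ring of six atoms.

How did the forecast go from there? The forecaster reasoned that the lone pair on N5 would push electron density into the breaking bond from C9 to H9. It reasoned that the departure of H5 from the same nitrogen would help, so that the two transfers should reinforce each other. The forecaster thought that the methyl group on C1 would make the ketone carbon somewhat less electrophilic, and that the tether should let the ring close easily. The forecaster judged that moving a hydrogen between two carbons in a neutral, uncatalysed molecule would still be costly. The proton shift was expected to ease that cost and to leave the barrier a costly one. For the geometry, the forecaster pictured H9 roughly midway between C9 and C1. The forecaster expected the proton on N5 to trail slightly, with its bond to nitrogen stretched but not yet at its midpoint. With H9 near its midpoint, the forecaster concluded that the transition state would be central.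

Now you can turn to the optimised saddle point, starting with the hydrogen that travels between the carbons. The bond it leaves is C9-H9, and the geometries show C9-H9 measuring 1.12 Å at the reactant end of the path and C9-H9 measuring 1.59 Å at the transition state. The bond it makes appears as C1-H9 measuring 1.28 Å. The forecast of 1.40 Å for C1-H9 is 0.12 Å longer than the calculated value and counts as a hit. Even so, H9 lies further towards C1 than the roughly midway position the forecaster pictured.

And the proton? On the nitrogen side you find N5-H5 measuring 1.02 Å at the reactant end of the path and N5-H5 measuring 1.10 Å at the transition state. On this length, the forecast of 1.20 Å for N5-H5 is 0.10 Å longer than the calculated value and counts as a hit. Its new partner O2 stands off, with O2-H5 measuring 1.50 Å.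

Lengths are one gauge of progress; bond orders are another. A word on definitions: charges are IAO charges and bond orders are Wiberg bond orders in the IAO basis, at B3LYP-D3(BJ)/def2-SVP. For the hydrogen between the carbons, C9-H9 has covered 68% of the way to its product bond order at the transition state, and C1-H9 has covered 61% of the way to its product bond order. For the proton, N5-H5 has covered 25% of the way to its product bond order, and O2-H5 has covered 23% of the way to its product bond order. Where does that place the saddle point along the path? On average the four forming and breaking bonds stand at 44% of their change in bond order. The blind forecast that the transition state would be central holds: the transition state is central.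

What remains is the height of the climb. Before any energy, the convention: the level is ωB97M-V/def2-TZVP//B3LYP-D3(BJ)/def2-SVP in the gas phase and the energies are given in electronic energy, unless something else is named; a barrier is counted from the minimum at the reactant end of the path. How high is it, then? The calculation arrives at a barrier of 47.2 kcal/mol in electronic energy above the minimum at the reactant end of the path at ωB97M-V/def2-TZVP//B3LYP-D3(BJ)/def2-SVP in the gas phase. For the barrier, the blind forecast of 34.0 kcal/mol for the barrier in electronic energy above the minimum at the reactant end of the path at ωB97M-V/def2-TZVP//B3LYP-D3(BJ)/def2-SVP in the gas phase lies 13.2 kcal/mol under the calculated value.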